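`C=C/[CH:3]=[CH:2]\[CH:5]=[CH:8]/[CH2:4]N(C)C(C)=O`

H4-C3 has to form and H4-C4 has to break in `C=C/[CH:3]=[CH:2]\[CH:5]=[CH:8]/[CH2:4]N(C)C(C)=O>>C=C[CH2:3]/[CH:2]=[CH:5]\[CH:8]=[CH:4]\N(C)C(C)=O`. The step drawn here, read from left to right, is a [1,5]-sigmatropic hydrogen shift.

What is the reactant? It is an open carbon chain with three carbon-carbon double bonds, each separated from the next by one single bond. Reading from the unlabelled vinyl group, the vinyl carbon is singly bonded to C3, C3 is double-bonded to C2, C2 is singly bonded to C5, C5 is double-bonded to C8, and C8 is singly bonded to C4. C2-C3 and C8-C5 are both drawn cis.

What sits at the two ends of the reacting atoms? C4 is a saturated carbon. It bears two hydrogens, one of them H4, and it is bonded to the nitrogen of an amide, which also carries a methyl group and an acetyl group. C3 bears one hydrogen and the vinyl group. C2, C5 and C8 bear one hydrogen each.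

What becomes of the carbon chain? H4-C3 forms and H4-C4 breaks. C4-C8 rises to a double bond, and C5-C2 rises to a double bond. C8-C5 drops to a single bond, and C2-C3 drops to a single bond. Every carbon keeps its carbon neighbours, the nitrogen stays on C4, and the vinyl group stays on C3.

What is new in the product? C3 is now a saturated carbon with two hydrogens, one of them the former H4, and it separates the vinyl group from the other two carbon-carbon double bonds. C4 bears one hydrogen and the amide nitrogen, and it stands in a double bond to C8, with the nitrogen drawn trans to C5. C5-C2 is drawn cis.

B3LYP-D3(BJ)/def2-SVP for energies, geometries and harmonic frequencies alike, an ideal gas at 298.15 K and 1 atm; in this class one molecule passes through the saddle point, and barriers count from the reactant at its lowest located minimum. From electronic to Gibbs free energy a barrier adds three changes: zero-point energy, thermal enthalpy, and entropy times minus the temperature. In electronic energy 35.3 kcal/mol, in free energy 33.5 kcal/mol: this reaction's correction comes to -1.8 kcal/mol. 610 reactions of the class are counted: their median correction is -1.9 kcal/mol, and four of five run from -2.9 kcal/mol to -1.1 kcal/mol; here it lies inside that range. What to try on a further reaction of the class: take off 1.9 kcal/mol, allow a margin of 1.0 kcal/mol; at least four cases in five stayed inside that. For this reaction the median correction gives 33.4 kcal/mol, the computed barrier 33.5 kcal/mol: a gap of 0.1 kcal/mol, inside the margin.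

How often such an estimate holds was counted on some computed cases of the class; for further cases it may hold less often.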